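`C1CC1/[CH:2]=[S+:9]/[O-:3].C[C:8]#[C:1]Br>>C[C:8]1=[C:1](Br)[C@@H:2](C2CC2)[S:9][O:3]1`

`CC(C)/[CH:2]=[S+:9]/[O-:3].C[C:8]#[C:1]Br>>CC(C)[C@@H:2]1[S:9][O:3][C:8](C)=[C:1]1Br`

Taken from left to right as drawn, the one reaction is a 1,3-dipolar cycloaddition of a sulfine (a thiocarbonyl oxide) to an alkyne and so is the other.

On the left-hand side, the cyclopropyl member and the isopropyl member hold one and the same alkyne, with bromine on C1 and a methyl group on C8. Beside it stands a sulfine with the atoms C2, S9 and O3 in a row, a double bond C2-S9, a formal positive charge on S9 and a formal negative charge on O3. The right-hand side of each reaction holds one neutral molecule with a ring of five atoms: C2, S9, O3, C8 and C1. That ring has two bonds that the left-hand side lacks: C2-C1 forms between the sulfine carbon and the alkyne carbon that bears bromine, and O3-C8 forms between the sulfine oxygen and the alkyne carbon that bears the methyl group. No link between two atoms is gone outright. C2-S9 drops to a single bond, and C1-C8, a triple bond on the left, is a double bond in the ring. The formal charges on S9 and O3 are gone. The one group that is changed is the substituent on C2: a cyclopropyl group in the cyclopropyl member, an isopropyl group in the isopropyl member. On the left-hand side it sits directly on C2, an atom of the double bond to S9; on the right-hand side it sits on that same atom, a ring carbon bonded to S9 and C1.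

Reactants and products keep the structures optimised at B3LYP-D3(BJ)/def2-SVP, at whichever level their energy is computed; neither the kind of energy nor the medium changes: each number is an electronic reaction energy in the gas phase; which member has the lower, that is the more negative, reaction energy is said only for differences above 1.0 kcal/mol; one definition serves both members: right-hand side less left-hand side, taken between the separate, relaxed molecules of the two sides.

At B3LYP-D3(BJ)/def2-SVP the cyclopropyl member shows a reaction energy of -69.2 kcal/mol, the isopropyl member one of -71.9 kcal/mol; the difference comes to 2.7 kcal/mol, and the lower value belongs to the isopropyl member.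

The cyclopropyl member has a reaction energy of -58.2 kcal/mol at ωB97M-V/def2-TZVP, the isopropyl member one of -59.8 kcal/mol; the two differ by 1.6 kcal/mol, with the isopropyl member the lower.

The difference, the isopropyl member's reaction energy less the cyclopropyl member's, is itself a reaction energy: that of a formal exchange, the isopropyl member's reaction run forwards and the cyclopropyl member's run backwards.

Between B3LYP-D3(BJ)/def2-SVP and ωB97M-V/def2-TZVP the shifts in reaction energy are +11.0 kcal/mol for the cyclopropyl member, +12.1 kcal/mol for the isopropyl member; that takes the difference from -2.7 kcal/mol to -1.6 kcal/mol: a change of 1.1 kcal/mol.

In this class, where 566 pairs of 461 reactions are counted, the median shift of a reaction energy is 11.6 kcal/mol in size, the median change of a difference 0.6 kcal/mol; eight in ten differences change by 1.8 kcal/mol or less; ranking is possible at B3LYP-D3(BJ)/def2-SVP for 435 pairs: at ωB97M-V/def2-TZVP the ranking comes out the same in 374, opposite in none, too close to call in 61; this pair is part of that count.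

Looking ahead to the next pair of this class, take the difference at ωB97M-V/def2-TZVP to be its value at B3LYP-D3(BJ)/def2-SVP: within 1.8 kcal/mol of that value eight times out of ten; the lower member stays the lower in 374 of 435 pairs that can be ranked; for a single reaction energy the median shift is 11.6 kcal/mol, two times the difference's 0.6 kcal/mol or more; whether either level is right in itself, these counts do not say.

In this pair the difference changes by 1.1 kcal/mol, within the rule's 1.8 kcal/mol; the isopropyl member stays the lower member, at B3LYP-D3(BJ)/def2-SVP and at ωB97M-V/def2-TZVP.

How often such an estimate holds was counted on some computed cases of the class; for further cases it may hold less often.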